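`C1CC([NH2+:3][BH3-:8])C1.C[C:9](C(F)(F)F)=[O:4]`

Two bonds have to be made, H3-O4 and H8-C9, and two have to be broken, H3-N3 and B8-H8, in `C1CC([NH2+:3][BH3-:8])C1.C[C:9](C(F)(F)F)=[O:4]>>C1CC([NH:3][BH2:8])C1.C[C@H:9](C(F)(F)F)[OH:4]`. The step drawn here, read from left to right, is a transfer of two hydrogens from an amine borane to a carbonyl group.

Take the left side atom by atom. The amine borane `[BH3-:8][NH2+:3]C1CCC1` has a four-membered carbon ring. That ring carries N3, and N3 is joined to B8. N3 holds two hydrogens, H3 among them, and B8 holds three, H8 among them. As drawn, N3 has a formal plus charge and B8 a formal minus charge. The partner `C[C:9](=[O:4])C(F)(F)F` has a carbonyl group flanked by a methyl group and a trifluoromethyl group, with C9 as its carbon and O4 as its oxygen. Neither C9 nor O4 holds a hydrogen on the left side. On the right stand `[BH2:8][NH:3]C1CCC1` and the alcohol `C[C@@H:9]([OH:4])C(F)(F)F`, where O4 holds the former H3 and C9 holds the former H8. So H3 has to move from N3 to O4, and H8 has to move from B8 to C9. The two hydrogens leave neighbouring atoms and arrive on neighbouring atoms, and C9-O4 drops to a single bond.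

For the path, bond orders are Wiberg bond orders in the IAO basis and charges are IAO charges. Likewise, energies are given in electronic energy at B3LYP-D3(BJ)/def2-SVP in the gas phase, unless something else is named, and a barrier is counted from the complex of the two partners.

Going along the path from the reactant end, the atoms to watch are H3 and H8: at 24% of the stretch of the path in which the bonds change the electronic energy at B3LYP-D3(BJ)/def2-SVP in the gas phase is 4.5 kcal/mol above the complex of the two partners, with H3-O4 at 1.68 Å (bond order 0.11), H8-C9 at 1.76 Å (0.15), H3-N3 at 1.04 Å (0.78), B8-H8 at 1.26 Å (0.78).

Where does the transition state lie? The transition state lies at 45% of the stretch of the path in which the bonds change. How high does the path go there? The step has a barrier in electronic energy above the complex of the two partners at B3LYP-D3(BJ)/def2-SVP in the gas phase that comes to 6.2 kcal/mol, and beside it stands a barrier in electronic energy above the complex of the two partners at ωB97M-V/def2-TZVP//B3LYP-D3(BJ)/def2-SVP in the gas phase that comes to 10.4 kcal/mol.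

How far have the four bonds moved by that point? The four forming and breaking bonds have made 35% of their change in bond order at the transition state, on average: by that measure (under 40% early, over 60% late) it is early; where it lies on the way, in per cent of the stretch, is another measure. What about the two new bonds, H3-O4 and H8-C9, at the transition state? H8-C9 is further along than H3-O4 at the transition state. How does H3 stand between N3 and O4 at that point? H3-O4 and H3-N3 are about equally far along at the transition state. And how does B8-H8 stand against the new bond at O4? At the transition state, H3-O4 is less advanced than B8-H8.

Do the two bonds at H3 change together or one after the other? Along the path H3-O4 and H3-N3 change together. At which point is each of them half changed? H3-O4 is half changed at 54% of the stretch of the path in which the bonds change, and H3-N3 is half changed at 54% of that stretch. And the two bonds at H8, B8-H8 and H8-C9? B8-H8 is half changed at 46% of that stretch, and H8-C9 is half changed at 47% of that stretch. The path has a single stage.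

Then the bonds to look at are H3-N3 and B8-H8: at 76% of the stretch of the path in which the bonds change the electronic energy at B3LYP-D3(BJ)/def2-SVP in the gas phase is 8.6 kcal/mol below the complex of the two partners, with H3-O4 at 0.99 Å (bond order 0.74), H8-C9 at 1.12 Å (0.80), H3-N3 at 1.71 Å (0.13), B8-H8 at 1.67 Å (0.13). At 76% of that stretch the path is not yet at its end: the energy there lies 13.5 kcal/mol above the minimum at the product end of the path. The calculation gives a reaction energy of -22.1 kcal/mol in electronic energy between the minima at the two ends of the path at B3LYP-D3(BJ)/def2-SVP in the gas phase.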